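Start with the groups on the reacting atoms as drawn: `C/[N+:8]([CH2-:5])=[CH:9]/C#N.CO[C:7](C)=[CH2:6]>>CO[C@:7]1(C)[CH2:5][N:8](C)[C@@H:9](C#N)[CH2:6]1`. As drawn, from left to right, this step is a 1,3-dipolar cycloaddition of an azomethine ylide to an alkene. On the left stands the ylide `[CH2-:5]/[N+:8](C)=[CH:9]\C#N`, with N8 at its centre, carrying a methyl group and a formal positive charge. N8 is joined to C5, a methylene carbon with the formal negative charge, and by a double bond to C9, which holds one hydrogen and a cyano group. The other molecule on the left is the alkene `[CH2:6]=[C:7](C)OC`: C7 bears a methoxy group and a methyl group and is double-bonded to C6, a methylene end. On the right stands one neutral molecule, `CO[C@@:7]1(C)[CH2:6][C@H:9](C#N)[N:8](C)[CH2:5]1`, with a five-membered ring of C5, N8, C9, C6 and C7. Two bonds are new: C9-C6 joins the cyano-bearing carbon to the methylene end of the alkene, and C5-C7 joins the ylide's methylene carbon to the carbon with the methoxy group. C6-C7 drops to a single bond, and the nitrogen-carbon double bond of the ylide is drawn single in the ring. No pair of atoms loses its bond altogether. C7 and C9 are both drawn as stereocentres with a set configuration. Only the level of the energy changes: the geometries are those of B3LYP-D3(BJ)/def2-SVP; the comparison is of electronic energies in the gas phase; each reaction energy is taken between the separate, relaxed molecules of the two sides. At M06-2X/def2-TZVP this step's reaction energy is -53.8 kcal/mol; at ωB97M-V/def2-TZVP it is -58.3 kcal/mol; the shift is -4.5 kcal/mol. Within the class, over 449 counted steps, the shift has its median at -4.5 kcal/mol; -5.3 kcal/mol to -3.6 kcal/mol holds eight of ten; among those counted, this step lies inside that span. Given a further step of the class, take 4.5 kcal/mol off the value at M06-2X/def2-TZVP, and the result estimates its reaction energy at ωB97M-V/def2-TZVP, with a margin of 0.9 kcal/mol (how far the span above reaches from its median); the margin tells how well the one level can stand in for the other in this class, not how accurate either is. Worked on this step, -53.8 kcal/mol less 4.5 kcal/mol makes -58.3 kcal/mol: the value at ωB97M-V/def2-TZVP, to the tenth.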